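`C/[N:8]=[CH:1]/N.C=[CH:2][NH:4]C`

The ring in which the bonds change holds four atoms at the saddle point, C1, C2, N4 and N8, in this step: `C/[N:8]=[CH:1]/N.C=[CH:2][NH:4]C>>C=[CH:2][CH:1](N)[N:8](C)[NH:4]C`. A carbon-carbon bond forms, a nitrogen-nitrogen bond forms, a carbon-nitrogen bond breaks and a carbon-nitrogen double bond becomes a single bond: this step and the other members of its class, steps that start from two molecules, taken from a public data set and computed anew, share this pattern of bonds. The sorting looks at the changing bonds and at which of them share an atom, at nothing beyond in the molecules; the members hold up to 10 non-hydrogen atoms.

One reactant is `C/[N:8]=[CH:1]/N`: N8 carries a methyl group and a double bond to C1, and C1 carries an amino group and one hydrogen. The other reactant is `C=[CH:2][NH:4]C`: C2 bears one hydrogen, a double bond to a methylene end and a single bond to N4, and N4 bears one hydrogen and a methyl group. Two bonds form, and each joins the two molecules: C2-C1 forms between the two carbons, and N4-N8 forms between the two nitrogens. Each nitrogen of that new bond carries a methyl group. N4-C2 breaks, and C1-N8 drops to a single bond. The product is the open chain `C=[CH:2][CH:1](N)[N:8](C)[NH:4]C`: C1 now bears its amino group, one hydrogen, C2 and N8; N8 bears its methyl group, C1 and N4; N4 bears its methyl group, one hydrogen and N8; and C2 bears C1 in the place of N4.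

In this class two molecules meet at the saddle point; its barriers here are measured from the separated molecules, at B3LYP-D3(BJ)/def2-SVP, gas phase, on that level's own geometries and harmonic frequencies. No vibration is ever at rest; what all of them keep at absolute zero is the zero-point energy, and its change enters the barrier. For this step the calculation gives 89.1 kcal/mol in electronic energy and 89.7 kcal/mol with zero-point energy: its correction is +0.6 kcal/mol. Four in five of 44 counted steps of the class show a correction from 0.0 kcal/mol to +1.3 kcal/mol, median +0.7 kcal/mol; this step's correction lies inside that range. A margin of 0.7 kcal/mol around the electronic barrier plus 0.7 kcal/mol took in at least four in five of these steps: keep it for a further step. Tried on this step: 89.1 kcal/mol and 0.7 kcal/mol add up to 89.8 kcal/mol; the calculation gives 89.7 kcal/mol: 0.1 kcal/mol off, inside the margin.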